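`[N-:2]=[N+:1]=[O:7].COC[C:6]1=[CH:4]CCCC1`

The ring of five reacting atoms in which the bonds change at the saddle point, O7, N1, N2, C6 and C4, belongs to the reaction `[N-:2]=[N+:1]=[O:7].COC[C:6]1=[CH:4]CCCC1>>COC[C@@:6]12CCCC[C@@H:4]1[O:7][N:1]=[N:2]2`. As drawn, from left to right, this step is a 1,3-dipolar cycloaddition of nitrous oxide to an alkene. In `[N-:2]=[N+:1]=[O:7]` the central atom N1 carries O7 at one end and N2 at the other. In `COC[C:6]1=[CH:4]CCCC1` the carbon-carbon double bond C4-C6 lies in a six-membered ring; C6 bears the methoxymethyl group and C4 bears a hydrogen. Two bonds form, O7-C4 and N2-C6. In the same step C4-C6 drops to a single bond, and O7-N1 drops to a single bond. The product `COC[C@@:6]12CCCC[C@@H:4]1[O:7][N:1]=[N:2]2` keeps the six-membered ring, with O7 on C4 and N2 on C6, and the methoxymethyl group stays on C6.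

The saddle point was located by optimisation at B3LYP-D3(BJ)/def2-SVP in the gas phase, and the minima on both sides come from that same level. Each other level enters as a single point on these geometries. How far does the barrier of this step differ from one level to the next? How high is it at each level? What reaction energy belongs to each?

Energies are given in electronic energy at B3LYP-D3(BJ)/def2-SVP in the gas phase and a barrier is counted from the separated molecules, unless something else is named. Start with the dispersion term: at B3LYP-D3(BJ)/def2-SVP, in electronic energy, the D3(BJ) dispersion term lowers the barrier, counted from the separated molecules, by 6.8 kcal/mol. With the basis set changed, from B3LYP-D3(BJ)/def2-SVP to B3LYP-D3(BJ)/6-31G(d)//B3LYP-D3(BJ)/def2-SVP the barrier, counted from the separated molecules, falls by 1.9 kcal/mol; both barriers are in electronic energy in the gas phase. With functional and basis set both changed, from B3LYP-D3(BJ)/def2-SVP to ωB97X-D/def2-TZVP//B3LYP-D3(BJ)/def2-SVP the barrier, counted from the separated molecules, rises by 8.7 kcal/mol; both barriers are in electronic energy in the gas phase.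

The barriers themselves come next. The reference for these shifts is a barrier of 24.3 kcal/mol at B3LYP-D3(BJ)/def2-SVP in the gas phase, in electronic energy, above the separated molecules. The first single point returns a barrier of 31.1 kcal/mol at B3LYP/def2-SVP//B3LYP-D3(BJ)/def2-SVP in the gas phase, in electronic energy, above the separated molecules. The second comes to a barrier of 22.4 kcal/mol at B3LYP-D3(BJ)/6-31G(d)//B3LYP-D3(BJ)/def2-SVP in the gas phase, in electronic energy, above the separated molecules. The third delivers a barrier of 33.0 kcal/mol at ωB97X-D/def2-TZVP//B3LYP-D3(BJ)/def2-SVP in the gas phase, in electronic energy, above the separated molecules.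

Now the reaction energies, in the same order of levels. For the step as a whole the optimised structures give a -8.2 kcal/mol reaction energy at B3LYP-D3(BJ)/def2-SVP in the gas phase, in electronic energy, between the separate, relaxed molecules of the two sides. The first single point returns a -3.0 kcal/mol reaction energy at B3LYP/def2-SVP//B3LYP-D3(BJ)/def2-SVP in the gas phase, in electronic energy, between the separate, relaxed molecules of the two sides. The second comes to a -12.0 kcal/mol reaction energy at B3LYP-D3(BJ)/6-31G(d)//B3LYP-D3(BJ)/def2-SVP in the gas phase, in electronic energy, between the separate, relaxed molecules of the two sides. The third delivers a -7.7 kcal/mol reaction energy at ωB97X-D/def2-TZVP//B3LYP-D3(BJ)/def2-SVP in the gas phase, in electronic energy, between the separate, relaxed molecules of the two sides.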